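Let us start with what the forecaster has in front of it, and what is kept from it. It sees the two drawn molecules, the product, the list of bonds that change, and the method that is going to be used. It sees no energy, no length and no bond order from the calculation. We write the reaction on the board as `N#C[c:5]1[cH:9][cH:3]o[cH:4]1.C=C[CH:7]=[O:6]>>C=C[C@H:7]1[C@@H:4]2O[C@@H:3]([CH:9]=[C:5]2C#N)[O:6]1`. To fix our names, partner A is `N#C[c:5]1[cH:9][cH:3]o[cH:4]1`, which bears C3, C4, C5 and C9, and partner B is `C=C[CH:7]=[O:6]`, which bears O6 and C7.

Reading the drawing is free for everybody. Partner A is a five-membered ring with one oxygen, and its cyano group stands on C5. C3 and C4 are the two ring carbons next to that oxygen. In partner B, C7 bears the vinyl group and is doubly bonded to O6. Two bonds form: C4-C7 forms, and C3-O6 forms. Within the ring, C4-C5 drops to a single bond, C9-C3 drops to a single bond, and C5-C9 rises to a double bond. In the carbonyl group, C7-O6 drops to a single bond. The ring oxygen ends as a bridge in the bicyclic product `C=C[C@@H]1O[C@@H]2C=C(C#N)[C@H]1O2`, and the vinyl group is carried along unchanged.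

Now the reasoning from the structures alone. The forecaster reasoned that the cyano group pulls electron density out of the diene, and that the aldehyde is an electron-poor partner as well. It thought the two would be a poor electronic pair. The forecaster argued that the diene would also have to give up its cyclic stabilisation on the way. With the cost of bringing two molecules together counted in, it expected a barrier above that of an ordinary activated cycloaddition.

On the geometry, the forecaster pictured the carbon-carbon contact as the tighter one, since it should engage the electrophilic carbonyl carbon. The carbon-oxygen contact was expected to stay the longer of the two, because the forecaster judged the carbonyl oxygen a poorer bond former at that stage. As for the place of the saddle point, the forecaster reasoned that a bridged product without the diene's stabilisation should keep it from coming early. With both contacts expected to be fairly tight, it guessed a central one.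

We turn to the optimised saddle point. The reacting atoms form a ring of six atoms there, endo, and the structure carries a single imaginary frequency of 576i cm-1. Taking the carbon-carbon contact, we find C4-C7 measuring 1.91 Å at the transition state. For this distance, the forecast of 2.05 Å for C4-C7 is 0.14 Å longer than the calculated value and counts as a hit. Across the ring, the other contact shows C3-O6 measuring 1.92 Å. The forecast of 2.15 Å for C3-O6 is 0.23 Å longer than the calculated value.

How far have these two bonds come in electronic terms? A word on definitions before we answer: by bond order is meant the Wiberg bond order in the IAO basis, by charge the IAO charge, at B3LYP-D3(BJ)/def2-SVP. In that measure, C4-C7 stands at 60% of its change in bond order at the transition state, and C3-O6 stands at 46% of its change in bond order. Putting the pair on one scale, on average the two forming bonds stand at 53% of their change in bond order. Regarding the position of the saddle point along the path, the blind forecast that the transition state would be central holds: this is a central transition state.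

What is left on the board is the height of the climb. Our convention for energies: the level is ωB97M-V/def2-TZVP//B3LYP-D3(BJ)/def2-SVP in the gas phase and the energies are given in free energy (harmonic, 1 M), unless something else is named; a barrier is counted from the separated molecules. We can look at what bending the two molecules costs, and here the 30.7 kcal/mol of electronic energy to distort partner A, the 18.2 kcal/mol of electronic energy to distort partner B and the electronic interaction energy of -22.4 kcal/mol between them add up to the barrier of 26.5 kcal/mol in electronic energy above the separated molecules at B3LYP-D3(BJ)/def2-SVP in the gas phase. Between the two fragments, the electronic distortion energy of partner A at B3LYP-D3(BJ)/def2-SVP in the gas phase, 30.7 kcal/mol, is larger than that of partner B, 18.2 kcal/mol. The product side lies at a reaction energy in free energy (harmonic, 1 M) between the separate, relaxed molecules of the two sides at ωB97M-V/def2-TZVP//B3LYP-D3(BJ)/def2-SVP in the gas phase that comes to 19.4 kcal/mol. Finally, for the climb itself the calculation yields a barrier in free energy (harmonic, 1 M) above the separated molecules at ωB97M-V/def2-TZVP//B3LYP-D3(BJ)/def2-SVP in the gas phase that comes to 40.4 kcal/mol. On that quantity, the blind forecast of 33.0 kcal/mol for the barrier in free energy (harmonic, 1 M) above the separated molecules at ωB97M-V/def2-TZVP//B3LYP-D3(BJ)/def2-SVP in the gas phase lies 7.4 kcal/mol under the calculated value.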